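How does this azide line up with this alkyne: which end goes to which, and what does each pairing look like at its transition state?

Let us begin with what the drawing gives us. The azide is `Fc1ccc([N:2]=[N+:8]=[N-:6])cc1`. Its para-fluorophenyl ring sits on N2, N8 stands in the middle of the nitrogen chain, and the terminal N6 bears no group at all. The alkyne is `CCOC[C:1]#[CH:7]`. C1 bears the ethoxymethyl group, and C7 bears a hydrogen. Each alkyne carbon has to find a partner among the two ends of the azide, and that leaves two ways to pair them up.

One way runs like this: `Fc1ccc([N:2]=[N+:8]=[N-:6])cc1.CCOC[C:1]#[CH:7]>>CCOC[c:1]1[n:2](-c2ccc(F)cc2)[n:8][n:6][cH:7]1`. Here N2-C1 forms and N6-C7 forms. The product is `CCOC[c:1]1[cH:7][n:6][n:8][n:2]1-c1ccc(F)cc1`, with the carbon bearing the ethoxymethyl group right beside the nitrogen bearing the aryl ring. We call this the substituted carbon at substituted nitrogen path. The other way has N2-C7 form and N6-C1 form. Its product is `CCOCc1cn(-c2ccc(F)cc2)nn1`, where the carbon bearing the ethoxymethyl group sits next to the terminal nitrogen, and the nitrogen bearing the aryl ring sits next to the carbon bearing the hydrogen. We call this the substituted carbon at terminal nitrogen path. Each product holds a five-membered ring with three nitrogens in a row.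

Before any calculation, what might someone think who has only these structures to look at? The forecaster mistook N6 for the nucleophilic end, which in an azide is the substituted nitrogen, here N2. The forecaster reasoned that the ether oxygen would leave C1 slightly electrophilic. The forecaster argued that pairing N6 with C1 should be slightly helped by this. The forecaster thought that the aryl ring on N2 and the ethoxymethyl group on C1 would get in each other's way if those two atoms bonded. The forecaster expected that the substituted carbon at terminal nitrogen path would have the lower barrier.

The level is ωB97M-V/def2-TZVP//B3LYP-D3(BJ)/def2-SVP in the gas phase, the energies are given in electronic energy and a barrier is counted from the separated molecules, unless something else is named. The blind forecast that the substituted carbon at terminal nitrogen path would have the lower barrier does not hold: the barrier in electronic energy above the separated molecules at ωB97M-V/def2-TZVP//B3LYP-D3(BJ)/def2-SVP in the gas phase on the substituted carbon at substituted nitrogen path, 19.2 kcal/mol, and that on the substituted carbon at terminal nitrogen path, 18.7 kcal/mol, are about the same.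

Now let us walk up to the two saddle points and ask how far the bonds have come there. The charges are IAO charges and the bond orders are of Wiberg's kind, in the IAO basis, at B3LYP-D3(BJ)/def2-SVP. The transition state is early in both paths.

Start with the two new bonds of the pairing that joins N2 to C1. N2-C1 at the transition state of the substituted carbon at substituted nitrogen path, 2.28 Å, is longer than N6-C7, 2.07 Å. Now turn to the pairing that joins N2 to C7. N6-C1 at the transition state of the substituted carbon at terminal nitrogen path, 2.15 Å, is shorter than N2-C7, 2.21 Å. On progress along the path, at the transition state of the substituted carbon at terminal nitrogen path, N6-C1 and N2-C7 are about equally far along.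

How far apart do the two barriers stand, then? The barrier in electronic energy above the separated molecules at ωB97M-V/def2-TZVP//B3LYP-D3(BJ)/def2-SVP in the gas phase of the substituted carbon at terminal nitrogen path and that of the substituted carbon at substituted nitrogen path lie 0.5 kcal/mol apart, which counts as about the same. The substituted carbon at terminal nitrogen path and the substituted carbon at substituted nitrogen path lie too close to name a winner.

Next we can set the two saddle points side by side, charge by charge. At the two ends of the azide, the two paths are about the same in the charge on N2 and the charge on N6, all at the transition state. The alkyne carbons are worth a look as well. The calculation shows C1 with a charge of -0.02 e at the transition state of the substituted carbon at substituted nitrogen path and C7 with a charge of -0.21 e. The other pairing shows C1 with a charge of -0.05 e at the transition state of the substituted carbon at terminal nitrogen path and C7 with a charge of -0.19 e.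

What about the two products, measured against the starting molecules? The reaction energy in electronic energy between the separate, relaxed molecules of the two sides at ωB97M-V/def2-TZVP//B3LYP-D3(BJ)/def2-SVP in the gas phase on the substituted carbon at substituted nitrogen path, -74.3 kcal/mol, and that on the substituted carbon at terminal nitrogen path, -73.4 kcal/mol, are about the same.

The same two saddle points can be read once more, with one further set of energies: the barrier in electronic energy above the separated molecules at B3LYP-D3(BJ)/def2-SVP in the gas phase on the substituted carbon at substituted nitrogen path, 12.0 kcal/mol, and that on the substituted carbon at terminal nitrogen path, 12.9 kcal/mol, are about the same.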